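`[Au+:2]<-1(<-[C:1](#[C:3]1c1c(ccc(c1)C1S/C(C(=O)N=1)=C\c1ccc(OC)cc1)[NH2:4])C)<-[P:5](C)(C)C`

The organic partner is a substituted aniline whose alkyne sits on gold through C1 and C3, as the step displays: `[Au+:2]<-1(<-[C:1](#[C:3]1c1c(ccc(c1)C1S/C(C(=O)N=1)=C\c1ccc(OC)cc1)[NH2:4])C)<-[P:5](C)(C)C>>[Au:2](<-[P:5](C)(C)C)[C:3]1=[C:1]([NH2+:4]c2ccc(C3=NC(/C(=C/c4ccc(cc4)OC)S3)=O)cc12)C`. C1 carries a methyl group, and C3 is bonded to the aniline ring at the carbon beside the amine-bearing carbon; para to the amine N4, that ring bears a thiazolone, whose exocyclic alkene leads to a methoxyphenyl group. In the starting complex Au2 bears trimethylphosphine. The origin of both geometries and energies is OrbMol v2, which is a neural network potential. The whole carries one positive charge, and the counterion was left out. What happens here is the attack of an ortho heteroatom on an aryl alkyne bound to gold. By the drawing, C1-N4 forms, and Au2-C1 breaks.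

The forecaster was given the structures, the type of step, the method and a remark on the start, but no number. The forecaster judged the geometry tight: N4 had to reach C1 on the side away from gold and close the ring in the endo sense, and the near-linear alkyne had to bend before the nitrogen lone pair could meet C1. The phosphine, a strong donor, seemed to temper the electrophilic gold while stabilising the vinyl gold product, and slippage toward C3 looked natural, since gold ended up sigma-bound there. The forecaster credited the methyl group on C1 with helping to carry positive charge, at the price of a little hindrance. The thiazolone acceptor, the forecaster reasoned, drained the aniline lone pair, which made the nitrogen a weak nucleophile, raised the barrier and destabilised the product. With no base present, the charge had to gather on an anilinium-like nitrogen with two hydrogens, whereas the start spread it over gold and the alkyne; the new carbon–nitrogen sigma bond and the pyrrole-like ring were judged to offset this, leaving the step about thermoneutral and faintly uphill. From that balance the forecaster placed the saddle somewhat late, with gold largely slipped onto C3 and Au2-C1 well stretched.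

The calculated path can be taken geometry first. Au2-C1 is 2.33 Å at the outset, 2.83 Å at the top and 3.09 Å at the finish. C1-N4 is 2.32 Å at the top and 1.52 Å at the finish. For Au2-C1 in the transition structure the guess stood at 2.70 Å, 0.13 Å too short. The forecast of 1.92 Å for C1-N4 at the transition state came out 0.40 Å too short. The angle Au2-C3-C1 is 76° at the outset, 112° at the top and 129° at the finish, and C3-C1 moves from 1.22 Å at the outset to 1.26 Å at the top and to 1.33 Å at the finish. OrbMol v2 approximates ωB97M-V/def2-TZVPD; a small network taught at this level on similar steps corrected the electronic energies. Au2-C3 is 2.30 Å at the outset, 2.11 Å at the top and 2.07 Å at the finish, and the angle P5-Au2-C3 is 171° at the top and 176° at the finish. The scale is gas-phase electronic energy, from the first minimum. The step passes over an 18.5 kcal/mol barrier. A single initial conformer underlies the barrier. The end lies 1.1 kcal/mol below the start. The electronic energies hold no zero-point energy. The guess for the barrier, 18.0 kcal/mol, came out 0.5 kcal/mol too low, and the guess for end minus start, 2.0 kcal/mol, ended up 3.1 kcal/mol too high.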